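This case starts from what a forecaster had in hand: the structures, the bonds that change, the level, the medium and the question, with no number of any kind. What the drawing cannot say is how high the barrier stands, how long the reacting bonds are at the saddle point, or where that point lies on the path. The step as drawn is `CCC(=O)[C:2]1=[CH:11][CH2:9][CH:10]=[C:7](C)[CH2:5]1>>CCC(=O)[c:2]1[cH:11][cH:9][cH:10][c:7](C)[cH:5]1.[H][H]`. The step drawn here, read from left to right, is a loss of dihydrogen from a cyclohexa-1,4-diene to an arene.

On the left, the ring has six carbons. C9 and C5 are its two saturated positions and stand opposite each other; C9 carries H9 and C5 carries H5. C9 is flanked by C11 and C10, and C5 is flanked by C2 and C7. C2-C11 and C7-C10 are drawn double. C2 bears the propanoyl group and C7 bears the methyl group. On the right, the same ring is drawn as an arene, beside a separate molecule of dihydrogen. Of the bonds drawn as changing, H9-H5 forms, while H9-C9 and C5-H5 break.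

The forecaster reasoned that the step would pass through a single, fairly symmetric transition state, since it counted six electrons in an allowed group transfer. The forecaster argued that the barrier should come from two carbon-hydrogen bonds, which would have to give way before the ring regained its stabilization; it mistook them for strong ones, though both are doubly allylic and weak as carbon-hydrogen bonds go. The forecaster expected the propanoyl group to ease the barrier slightly and thought the methyl group a spectator. Both carbon-hydrogen bonds should be stretched about equally at the transition state. The forecaster pictured the two hydrogens as close together at that point, and it thought the new bond would still have some contraction ahead of it. The forecaster reasoned that bond making and bond breaking would balance, so the transition state should lie midway along the path.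

The opening question is the height of the step, and here barriers are counted from the minimum at the reactant end of the path; unless something else is named they are given in electronic energy with zero-point energy, in the gas phase, at ωB97M-V/def2-TZVP//B3LYP-D3(BJ)/def2-SVP. The barrier in electronic energy with zero-point energy above the minimum at the reactant end of the path in the gas phase, always with the saddle point and the minima on both sides as optimised at B3LYP-D3(BJ)/def2-SVP, comes to 41.8 kcal/mol at B3LYP-D3(BJ)/def2-SVP, 46.5 kcal/mol at M06-2X/6-311+G(d,p), 41.8 kcal/mol at PBE0-D3(BJ)/def2-TZVP, 47.2 kcal/mol at ωB97X-D/6-311+G(d,p) and 45.7 kcal/mol at ωB97M-V/def2-TZVP. The blind forecast of 42.0 kcal/mol for the barrier in electronic energy with zero-point energy above the minimum at the reactant end of the path at ωB97M-V/def2-TZVP//B3LYP-D3(BJ)/def2-SVP in the gas phase was 3.7 kcal/mol too low. The step as a whole comes to a -4.1 kcal/mol reaction energy in electronic energy with zero-point energy between the minima at the two ends of the path at ωB97M-V/def2-TZVP//B3LYP-D3(BJ)/def2-SVP in the gas phase. Going from the gas phase to the SMD (solvation model based on density) continuum model of acetonitrile at B3LYP-D3(BJ)/def2-SVP, in electronic energy, moves the barrier, counted from the reactant at its lowest located minimum, by 0.1 kcal/mol, which counts as about the same. Going from the gas phase to the SMD (solvation model based on density) continuum model of toluene at B3LYP-D3(BJ)/def2-SVP, in electronic energy, moves the barrier, counted from the reactant at its lowest located minimum, by 0.2 kcal/mol, which counts as about the same.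

The saddle point on this path has a single imaginary frequency of 1424i cm-1. H9-H5 makes up 46% of the stretching of the three forming and breaking bonds in the imaginary mode, while H9-C9 makes up 26% of the stretching of the three forming and breaking bonds in the imaginary mode and C5-H5 makes up 28% of the stretching of the three forming and breaking bonds in the imaginary mode.

Turning to the geometry, the path ends with H9-H5 at 0.76 Å at the product end of the path, and the saddle point has H9-H5 at 1.02 Å at the transition state. The forecast of 1.05 Å for H9-H5 was 0.03 Å too long, which counts as a hit. On the carbon side, the path opens with H9-C9 at 1.11 Å at the reactant end of the path, and the saddle point has H9-C9 at 1.52 Å at the transition state. The forecast of 1.45 Å for H9-C9 was 0.07 Å too short, which counts as a hit. The opposite ring position shows C5-H5 at 1.11 Å at the reactant end of the path and then C5-H5 at 1.50 Å at the transition state. H9-C9 at the transition state, 1.52 Å, and C5-H5, 1.50 Å, are about the same.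

For the electronic structure, charges are IAO charges and bond orders are Wiberg bond orders in the IAO basis, at B3LYP-D3(BJ)/def2-SVP. The hydrogen atoms come first: the calculation assigns 0.14 e on H9 at the reactant end of the path and 0.04 e on H9 at the transition state. The other hydrogen shows 0.14 e on H5 at the reactant end of the path and 0.03 e on H5 at the transition state.

The reacting bonds show H9-H5 with a bond order of 0.43, H9-C9 with a bond order of 0.44 and C5-H5 with a bond order of 0.46. In the ring, the bonds to C9 show C9-C11 with a bond order of 1.21 and C9-C10 with a bond order of 1.19. The bonds to C5 show C2-C5 with a bond order of 1.16 and C5-C7 with a bond order of 1.17. The two bonds drawn double on the left show C11-C2 with a bond order of 1.61 and C7-C10 with a bond order of 1.66.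

Along the path the bonds change in one stage, and along the path H9-C9 and C5-H5 change together. At the transition state, H9-C9 and C5-H5 are about equally far along, with a synchronicity of 0.95 at the transition state. H9-H5 stands at 43% of its change in bond order at the transition state, H9-C9 stands at 52% of its change in bond order, and C5-H5 stands at 50% of its change in bond order. The three forming and breaking bonds have made 49% of their change in bond order on average. The blind forecast that the transition state would be central holds: the transition state is central.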